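In `[H]/N=[C:6](\[N:1](C)O)[NH:7][CH2:8]C`, a guanidine, C6 bears three nitrogens: an unlabelled imine nitrogen with its hydrogen, N1 with a methyl group and a hydroxyl group, and N7 with one hydrogen and an ethyl group. C8 is the methylene end of that ethyl group, with two hydrogens and the methyl group of the chain. N1 bears no hydrogen. The reactant holds no ring, and no atom in it carries a formal charge. Drawn in full, the step is `[H]/N=[C:6](\[N:1](C)O)[NH:7][CH2:8]C>>C[N:1](O)[CH2:8]C.N=[C:6]=[NH:7]`.

A carbon-nitrogen bond forms, two carbon-nitrogen bonds break and a carbon-nitrogen single bond becomes a double bond: this step and the other members of its class, steps that start from one molecule, taken from a public data set and computed anew, share this pattern of bonds. For the class it counts which bonds change and which of them share an atom, nothing else in the molecule; no member has more than 10 non-hydrogen atoms.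

Which bonds are these in this molecule? C8 is the carbon that changes its nitrogen partner: C8-N7 breaks and C8-N1 forms. At C6, N1-C6 breaks, and N7-C6 rises to a double bond. At the saddle point the reacting atoms C8, N7, C6 and N1 form a ring of four atoms.

What comes out of the one molecule? Two molecules do. `C[N:1](O)[CH2:8]C` is a hydroxylamine whose nitrogen N1 now bears the ethyl group beside its methyl and hydroxyl groups. `N=[C:6]=[NH:7]` is the parent carbodiimide: C6 stands between two double bonds, to N7 and to the imine nitrogen, and each of these nitrogens bears one hydrogen.

Both barriers count from the minimum at the reactant end of the path, at B3LYP-D3(BJ)/def2-SVP, with geometries and harmonic frequencies of that level, as an ideal gas at 298.15 K and 1 atm; in this class one molecule passes through the saddle point. Zero-point energy, thermal enthalpy and entropy all change on the way up; the first two changes, and minus the temperature times the third, make the electronic barrier a free energy of activation. In free energy the barrier of this step reads 77.7 kcal/mol, in electronic energy 80.2 kcal/mol: they differ by the correction, -2.5 kcal/mol. Over 156 counted steps of the class: a median correction of -1.9 kcal/mol, -3.6 kcal/mol to -0.6 kcal/mol for four in five; this step's correction lies inside that range. A margin of 1.7 kcal/mol around the electronic barrier less 1.9 kcal/mol took in at least four in five of these steps: keep it for a further step. What the median correction gives here, 78.3 kcal/mol, misses the computed 77.7 kcal/mol by 0.6 kcal/mol: inside the margin.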